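The forecaster could see the structures and the bonds that change; it could see no number from the calculation. I begin where it began, with the drawing.

`CC[S@:3](=[O:5])[S:1][CH:2](C)C>>CC[S:3][OH:5].C[C:2](C)=[S:1]`

As drawn, from left to right, this step is a syn elimination of a thiosulfinate over five centres, giving a thiocarbonyl compound and a sulfenic acid.

I read the labels. S3 carries the ethyl group and the oxygen O5. S1 links S3 to C2. C2 carries two methyl groups and H2. On the right stand two molecules. One has the former H2 on O5. The other has a double bond between C2 and S1. So H2-O5 forms, while H2-C2 and S1-S3 break. C2-S1 rises to a double bond, and S3-O5 drops to a single bond. The reacting atoms O5, S3, S1, C2 and H2 make a ring of five atoms at the transition state.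

Now the forecaster's reasoning. The forecaster reasoned that O5 would act as an internal base and pluck H2 off C2. It reasoned that the electrons left on C2 would collapse into the new double bond to S1. The forecaster thought the long and weak S1-S3 bond would stretch readily. It reasoned that the two methyl groups on C2 should make H2 cheaper to remove. The forecaster thought these two features should pull the barrier down. It thought the poor thiocarbonyl product should push the barrier back up. The forecaster reasoned that the new carbon-sulfur pi bond would be weak. It concluded that the step would be endothermic. It concluded that the transition state should therefore be late, with substantial hydrogen transfer and S1-S3 largely broken. The forecaster guessed one figure for the barrier and one stretched length each for H2-C2 and S1-S3.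

Now I open the calculation. I start with the bond that loses H2. H2-C2 opens with an H2-C2 distance of 1.11 Å at the reactant end of the path, and the saddle point has an H2-C2 distance of 1.36 Å at the transition state. The forecast of 1.40 Å for H2-C2 is 0.04 Å longer than the calculated value and counts as a hit.

I turn to the sulfur-sulfur bond. The structures give an S1-S3 distance of 2.22 Å at the reactant end of the path and then an S1-S3 distance of 2.61 Å at the transition state. For this stretch, the forecast of 2.55 Å for S1-S3 is 0.06 Å shorter than the calculated value and counts as a hit.

What about the oxygen that takes H2? The saddle point has an H2-O5 distance of 1.23 Å, and the path ends with an H2-O5 distance of 0.98 Å at the product end of the path. The structure there is a true saddle point, with a single imaginary frequency of 1301i cm-1.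

Which bonds move in that mode? Of the stretching of the three forming and breaking bonds in the imaginary mode, H2-O5 makes up 48%. Of the stretching of the three forming and breaking bonds in the imaginary mode, H2-C2 makes up 52%. Of the stretching of the three forming and breaking bonds in the imaginary mode, S1-S3 makes up 0%.

Now I need a measure of bonding. Throughout, charges are IAO charges and bond orders are Wiberg bond orders in the IAO basis, at B3LYP-D3(BJ)/def2-SVP. Around H2 the saddle point has a bond order of 0.45 for H2-O5 at the transition state and a bond order of 0.42 for H2-C2. The sulfur-sulfur link stands at a bond order of 0.40 for S1-S3. The two bonds between the heavy atoms of the ring show a bond order of 1.33 for C2-S1 and a bond order of 1.10 for S3-O5.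

I check the charges on the sulfinyl pair. O5 has -0.80 e on O5 at the reactant end of the path and -0.64 e on O5 at the transition state. S3 has 0.94 e on S3 at the reactant end of the path and 0.66 e on S3 at the transition state.

How far has each bond come? H2-O5 stands at 56% of its change in bond order. H2-C2 stands at 53% of its change in bond order. S1-S3 stands at 47% of its change in bond order. The three forming and breaking bonds have made 52% of their change in bond order on average, with a synchronicity of 0.96 at the transition state. On where the saddle point sits along the path, the blind forecast that the transition state would be late does not hold: the saddle point is central. As for the course of the path, the path runs in one stage.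

Energy comes last. I fix the convention: unless something else is named, barriers are counted from the minimum at the reactant end of the path and given in electronic energy, in the gas phase, at ωB97M-V/def2-TZVP//B3LYP-D3(BJ)/def2-SVP. Across the whole step stands a reaction energy of 9.9 kcal/mol in electronic energy between the minima at the two ends of the path at ωB97M-V/def2-TZVP//B3LYP-D3(BJ)/def2-SVP in the gas phase.

Now the height of the barrier. Keeping the structures of the saddle point and of the minima on both sides as B3LYP-D3(BJ)/def2-SVP gave them, the barrier in electronic energy above the minimum at the reactant end of the path in the gas phase is 16.8 kcal/mol at B3LYP-D3(BJ)/def2-SVP, 20.7 kcal/mol at B3LYP-D3(BJ)/6-31G(d), 25.2 kcal/mol at PBE0-D3(BJ)/def2-TZVP, 20.2 kcal/mol at ωB97X-D/def2-SVP and 28.5 kcal/mol at ωB97M-V/def2-TZVP. The blind forecast of 27.0 kcal/mol for the barrier in electronic energy above the minimum at the reactant end of the path at ωB97M-V/def2-TZVP//B3LYP-D3(BJ)/def2-SVP in the gas phase lies 1.5 kcal/mol under the calculated value and counts as a hit.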